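`CN(C)c1ccc([S@:7]([CH2:8][CH:3]=[CH2:9])=[O:4])cc1`

One bond has to be made and one broken: C9-O4 forms and C8-S7 breaks. The reaction as drawn is `CN(C)c1ccc([S@:7]([CH2:8][CH:3]=[CH2:9])=[O:4])cc1>>CN(C)c1ccc([S:7][O:4][CH2:9][CH:3]=[CH2:8])cc1`. As drawn, from left to right, this step is a [2,3]-sigmatropic rearrangement of an allylic sulfoxide or selenoxide (the Mislow-Evans type). On the left, S7 bears the aromatic ring, the doubly bonded O4 and the allyl chain, which is attached through its methylene carbon C8; C3 is the middle carbon of that chain and C9 its terminal alkene carbon. On the right, O4 stands between S7 and C9, C9 is a methylene carbon joined to C3, and C8 is the terminal alkene carbon. The drawn structures show further changes: C3-C8 rises to a double bond, C9-C3 drops to a single bond, and S7-O4 drops to a single bond. The dimethylamino group stands on the aromatic ring opposite S7. S7, C8, C3, C9 and O4 are the reacting atoms, and at the transition state they form a ring of five atoms.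

To follow these changes along the path, energies and bond orders are needed. What follows is electronic energy at B3LYP-D3(BJ)/def2-SVP in the gas phase, with each barrier counted from the minimum at the reactant end of the path, wherever nothing else is named. By bond order is meant the Wiberg bond order in the IAO basis, by charge the IAO charge. The bonds to look at are C9-O4 and C8-S7. In the calculation, at 26% of the stretch of the path in which the bonds change, the electronic energy at B3LYP-D3(BJ)/def2-SVP in the gas phase is 6.5 kcal/mol above the minimum at the reactant end of the path, with C9-O4 at 2.54 Å (bond order 0.09), C8-S7 at 2.13 Å (0.62). Do C8-S7 and C9-O4 change together or one after the other? Along the path C8-S7 changes before C9-O4. Along the path the bonds change in one stage. How far along the stretch does each bond reach its midpoint? C8-S7 is half changed at 48% of the stretch of the path in which the bonds change, and C9-O4 is half changed at 66% of that stretch.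

Where does the transition state lie? The transition state is reached at 56% of that stretch. How high is that point? For the climb the calculation gives an 11.5 kcal/mol barrier in electronic energy above the minimum at the reactant end of the path at B3LYP-D3(BJ)/def2-SVP in the gas phase, set beside a 24.9 kcal/mol barrier in electronic energy above the minimum at the reactant end of the path at ωB97M-V/def2-TZVP//B3LYP-D3(BJ)/def2-SVP in the gas phase. How far have C8-S7 and C9-O4 changed at that saddle point? At the transition state the two forming and breaking bonds stand, on average, at 46% of their change in bond order; under 40% counts as early and over 60% as late, so it is central; the per cent of the stretch measures something else, the place on the way. Which of the two has come further? C8-S7 is further along than C9-O4 at the transition state.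

The atoms to look at next are O4 and C9, with S7 and C8 beside them. On the computed path, at 77% of the stretch of the path in which the bonds change, the electronic energy at B3LYP-D3(BJ)/def2-SVP in the gas phase is 6.5 kcal/mol above the minimum at the reactant end of the path, with C9-O4 at 1.74 Å (bond order 0.67), C8-S7 at 2.69 Å (0.14). At 77% of that stretch the path is not yet at its end: the energy there lies 16.9 kcal/mol above the minimum at the product end of the path. The step as a whole comes with a reaction energy that comes to -10.4 kcal/mol in electronic energy between the minima at the two ends of the path at B3LYP-D3(BJ)/def2-SVP in the gas phase. Oxidised sulfur needs a larger basis than def2-SVP. With the geometries unchanged, a better level, ωB97M-V/def2-TZVP, gives this step a reaction energy of -0.5 kcal/mol. By experiment, the equilibrium between an allylic sulfoxide and its sulfenate usually lies on the side of the sulfoxide.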